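We start with what the board shows. Our dipole is acetonitrile oxide, `C[C:5]#[N+:3][O-:8]`, and it adds to a ring of five carbons that holds a ketone. That ring is `O=C1CC[CH:1]=[C:9]1Br` in the bromo member and `COC(=O)[C:9]1=[CH:1]CCC1=O` in the methoxycarbonyl member. C1 carries a hydrogen, while C9 carries the varied group and stands next to the ring carbonyl. We draw two bonds forming, C5-C1 and O8-C9, and C1-C9 drops to a single bond while C5-N3 drops from a triple to a double bond. The one change we have made sits directly on C9, an atom that gains a bond.

What might we say from the structures alone? The forecaster reasoned that whatever pulls the empty orbital of the alkene down most should speed the addition. The ester and the ring carbonyl should pull that orbital down strongly. Bromine should withdraw by induction, while its lone pairs would push back into the alkene. The forecaster judged the two groups comparable in the room they claim at C9. Breaking the conjugation of the ester should cost something, but the forecaster thought the activation of the alkene would outweigh that. The forecaster expected the methoxycarbonyl member to have the lower barrier, and it also guessed the size of the gap.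

Unless something else is named, an energy here is an electronic energy at ωB97M-V/def2-TZVP on geometries from B3LYP-D3(BJ)/def2-SVP in the gas phase, and a barrier is counted from the separated molecules. The blind forecast that the methoxycarbonyl member would have the lower barrier holds: the barrier in electronic energy above the separated molecules at ωB97M-V/def2-TZVP//B3LYP-D3(BJ)/def2-SVP in the gas phase for the bromo member, 14.9 kcal/mol, is higher than that for the methoxycarbonyl member, 11.9 kcal/mol. On the size of the separation, the blind forecast of 2.0 kcal/mol for the gap by which the methoxycarbonyl member would lie below the other, both barriers taken in electronic energy above the separated molecules at ωB97M-V/def2-TZVP//B3LYP-D3(BJ)/def2-SVP in the gas phase, came out 1.0 kcal/mol too small, which counts as a hit. In the calculation, the barrier in electronic energy above the separated molecules at ωB97M-V/def2-TZVP//B3LYP-D3(BJ)/def2-SVP in the gas phase of the methoxycarbonyl member lies 3.0 kcal/mol below that of the bromo member.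

Now we look at each saddle point. The group stands on C9. The bond to ask about is O8-C9. O8-C9 at the transition state of the methoxycarbonyl member, 2.42 Å, is shorter than that bond at the transition state of the bromo member, 2.46 Å. Taking both new bonds, the optimised structures show lengths of 2.08 Å for C5-C1 and 2.46 Å for O8-C9 at the transition state of the bromo member, and lengths of 2.07 Å for C5-C1 and 2.42 Å for O8-C9 at the transition state of the methoxycarbonyl member.

Bond orders are Wiberg bond orders in the IAO basis, at B3LYP-D3(BJ)/def2-SVP. How far has each bond come? At the transition state of the bromo member, O8-C9 is less advanced than C5-C1, and C5-C1 is further along than O8-C9 at the transition state of the methoxycarbonyl member. Setting the members side by side, the two members are about the same in the C5-C1 distance, the share of its change in bond order that C5-C1 has made and the share of its change in bond order that O8-C9 has made, all at the transition state. On the position along the path, the transition state is early in both members.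

Where does the step end? The products are `C[C:5]1=[N:3][O:8][C@@:9]2(Br)C(=O)CC[C@@H:1]12` and `COC(=O)[C@@:9]12[O:8][N:3]=[C:5](C)[C@@H:1]1CCC2=O`, each with a new five-membered ring of C5, N3, O8, C9 and C1. The reaction energy in electronic energy between the separate, relaxed molecules of the two sides at ωB97M-V/def2-TZVP//B3LYP-D3(BJ)/def2-SVP in the gas phase for the bromo member, -43.2 kcal/mol, is lower than that for the methoxycarbonyl member, -41.9 kcal/mol.

We finish with the energies on the geometry's own footing: the barrier in electronic energy above the separated molecules at B3LYP-D3(BJ)/def2-SVP in the gas phase for the bromo member, 9.4 kcal/mol, is higher than that for the methoxycarbonyl member, 6.5 kcal/mol.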